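`[H]/N=C(/[N:8]=[CH2:9])[NH:2]N>>[H]/N=C(/[NH:8][CH2-:9])[N:2]=[NH2+]` and `C[N:6]([N:4]=[CH2:7])/[C:14](N)=[N:12]\[H]>>C/[N:6]=[N:4]/[CH3:7].N[C:14]#[N:12]` are two computed reactions, the first reaction and the second reaction, and they share no molecule. Do their barriers keep their order and their distance from each other on the way from electronic energy to free energy?

The reactant of the first reaction, `[H]/N=C(/[N:8]=[CH2:9])[NH:2]N`, is built around one unlabelled carbon atom that carries three nitrogen atoms. One of them is an imine nitrogen with a hydrogen of its own, joined to the carbon by a double bond. The next is N8, singly bonded to the central carbon and doubly bonded to the methylene carbon C9. The remaining one is N2, which bears the hydrogen H2 and a terminal amino group, a hydrazine unit. N2 and N8 are two neighbours of the same carbon atom, and H2 moves from one to the other. N2-H2 breaks and N8-H2 forms. C9-N8 drops to a single bond. In the product `[H]/N=C(/[NH:8][CH2-:9])[N:2]=[NH2+]` C9 is drawn as a methylene carbon with a negative formal charge, N2 is drawn with a double bond to the former amino nitrogen, and that nitrogen carries the positive formal charge. The imine group with its hydrogen stands unchanged on both sides of the arrow. New at the end are the nitrogen-hydrogen bond at N8 and a pair of opposite formal charges in a molecule that is neutral overall.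

The reactant of the second reaction, `C[N:6]([N:4]=[CH2:7])/[C:14](N)=[N:12]\[H]`, also has a carbon atom with three nitrogen neighbours, here labelled C14. C14 carries an amino group, the imine nitrogen N12 with its hydrogen H12, and N6. N6 bears a methyl group and is bonded to N4, which in turn holds the methylene carbon C7 by a double bond. H12 leaves N12 and goes to C7: H12-N12 breaks and C7-H12 forms. N6-C14 breaks, and the molecule comes apart at this bond. C14-N12 rises to a triple bond, N4-N6 rises to a double bond, and C7-N4 drops to a single bond. At the transition state the reacting atoms H12, N12, C14, N6, N4 and C7 form a ring of six atoms. The products are `C/[N:6]=[N:4]/[CH3:7]`, in which C7 has become a methyl carbon and two methyl groups flank a nitrogen-nitrogen double bond, and `N[C:14]#[N:12]`, a nitrile carbon with an amino group, that is cyanamide. No formal charge is drawn on either product.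

Read side by side, the drawings share several features. Each reactant has a carbon atom bonded to three nitrogen atoms, an imine nitrogen-hydrogen group on that carbon, a nitrogen-nitrogen single bond and a terminal methylene group doubly bonded to nitrogen. In each the moving hydrogen starts on nitrogen, and in each the methylene-nitrogen double bond ends as a single bond while the nitrogen-nitrogen bond is drawn double at the end. The differences are several too. The hydrogen of the first reaction comes from the hydrazine nitrogen N2 and ends on the nitrogen N8, whereas the imine hydrogen stays in place. The hydrogen of the second reaction is the imine hydrogen H12 itself and ends on the carbon C7. A methyl group is found in the second reactant alone, formal charges in the first product alone, and a bond between two non-hydrogen atoms breaks in the second reaction alone. By the count of molecules and the part of hydrogen, the second reaction turns one molecule into two, the first reaction one into one; in both a hydrogen is among the atoms whose bonds form or break.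

All barriers here stand at ωB97M-V/def2-TZVP on geometries from B3LYP-D3(BJ)/def2-SVP in the gas phase; each barrier is counted from the minimum at the reactant end of the path. Temperature 298.15 K; zero-point and thermal terms from the frequencies at B3LYP-D3(BJ)/def2-SVP. From electronic energy to free energy, the first reaction's barrier in kcal/mol reads 47.2, 43.8 (zero-point energy added), 43.5 (enthalpy), 44.4 (free energy, harmonic, 1 atm), 44.1 (free energy, low modes after Grimme, 1 M). The barrier of the second reaction, kind by kind, in kcal/mol: 49.0 (electronic energy), 44.5 (with zero-point energy), 44.4 (enthalpy), 44.8 (free energy, harmonic, 1 atm), 44.7 (free energy, low modes after Grimme, 1 M).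

What does zero-point energy do to each barrier? In the calculation zero-point energy shifts the second reaction's barrier by -4.5 kcal/mol and the first reaction's by -3.4 kcal/mol; 1.1 kcal/mol lies between the two steps, and the lower one is the second reaction's. And the step that leads on from the enthalpy? Here going from enthalpy to free energy (harmonic, 1 atm) moves the first reaction's barrier by +0.9 kcal/mol and the second's by +0.4 kcal/mol: about the same step in both. How do the two zero-point steps stand among other computed reactions of the same sort? For the hydrogen shift, among the 5,363 computed reactions in which one molecule stays one the zero-point step has a median of -2.2 kcal/mol and its first and last tenth at -3.9 kcal/mol and -0.9 kcal/mol: the first reaction's, -3.4 kcal/mol, lies between these two tenths. For the fragmentation, the second reaction's zero-point step, -4.5 kcal/mol, lies between the first and the last tenth of the 1,588 computed reactions in which one molecule ends as more: median -4.2 kcal/mol, first and last tenth -6.1 kcal/mol and -2.3 kcal/mol. What does the change of standard state do? A move of the standard state from 1 atm to 1 M changes neither free-energy barrier: one species goes in and one saddle point comes out in each reaction. The opening question now has its computed answer: in electronic energy the second reaction's barrier is the higher by 1.8 kcal/mol, in free energy (low modes after Grimme, 1 M) by 0.6 kcal/mol: the gap has shrunk by 1.2 kcal/mol. As in 73 of 100 pairs of this kind, the reaction whose molecule ends as more has the lower zero-point step.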